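`CO/[CH:2]=[CH:4]/[CH:8]=[CH:5]/C.FC(F)[CH:9]=[O:1]>>CO[C@H:2]1[CH:4]=[CH:8][C@@H:5](C)[O:1][C@H:9]1C(F)F`

`C/[CH:5]=[CH:8]/[CH:4]=[CH:2]/CO.FC(F)[CH:9]=[O:1]>>C[C@@H:5]1[CH:8]=[CH:4][C@H:2](CO)[C@H:9](C(F)F)[O:1]1`

One class holds both reactions shown: taken from left to right as drawn, either one is a hetero-Diels-Alder reaction of a diene with a heterodienophile.

In both the methoxy member and the hydroxymethyl member, the left-hand side holds the same aldehyde, with C9 double-bonded to O1 and a difluoromethyl group on C9. Beside it stands an open-chain diene, its four carbons running C2, C4, C8, C5, with double bonds C2-C4 and C8-C5 and a methyl group on C5. The right-hand side of each reaction is a single molecule, a six-membered ring of C2, C4, C8, C5, O1 and C9. Two bonds form: C2-C9 joins one end of the diene to the aldehyde carbon, and C5-O1 joins the other end to the aldehyde oxygen. C2-C4 drops to a single bond, C8-C5 drops to a single bond, C9-O1 drops to a single bond, and C4-C8 rises to a double bond. One group is changed, the one on C2. The methoxy member has a methoxy group there, its oxygen bonded directly to C2. The hydroxymethyl member has a hydroxymethyl group there, its methylene carbon bonded directly to C2. On the left-hand side the group sits on an end of the diene; on the right-hand side it sits on the ring carbon of the new C2-C9 bond.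

The four numbers rest on the structures optimised at B3LYP-D3(BJ)/def2-SVP; for both members the reaction energy is taken between the separate, relaxed molecules of the two sides, right-hand side less left-hand side; gas phase and electronic energy are common to the four reaction energies; lower means more negative or less positive, and a lower member is named only where the two differ by more than 1.0 kcal/mol.

The methoxy member's reaction energy at B3LYP/def2-SVP amounts to -20.4 kcal/mol, the hydroxymethyl member's to -26.5 kcal/mol: a difference of 6.1 kcal/mol, and the hydroxymethyl member lies lower.

The methoxy member has a reaction energy of -27.5 kcal/mol at B3LYP-D3(BJ)/def2-SVP, the hydroxymethyl member one of -35.7 kcal/mol: the hydroxymethyl member is lower in reaction energy by 8.2 kcal/mol.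

The difference, the hydroxymethyl member's reaction energy less the methoxy member's, is what a formal exchange would cost or give: the hydroxymethyl member's reaction forwards together with the methoxy member's backwards.

The methoxy member's reaction energy shifts by -7.1 kcal/mol between B3LYP/def2-SVP and B3LYP-D3(BJ)/def2-SVP; the hydroxymethyl member's shifts by -9.2 kcal/mol; the difference between the two changes by 2.1 kcal/mol, from -6.1 kcal/mol to -8.2 kcal/mol.

From 1,358 reactions of this class 1,499 pairs were formed and counted: this change of level shifts a reaction energy by 6.8 kcal/mol and the difference within a pair by 0.4 kcal/mol, median sizes; in eight pairs out of ten the difference changes by at most 1.3 kcal/mol; for the 1,148 pairs that can be ranked at B3LYP/def2-SVP, the ranking at B3LYP-D3(BJ)/def2-SVP is the same in 1,013, reversed in 6 and too close to call in 129; the pairs counted for the class include this pair.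

If a further pair from the class is to be judged, take the difference as it stands at B3LYP/def2-SVP and use that value at B3LYP-D3(BJ)/def2-SVP: eight pairs out of ten stay within 1.3 kcal/mol; in 1,013 of the 1,148 ranked pairs the lower member stays the same; one reaction energy alone shifts by 6.8 kcal/mol in the median, at least double the 0.4 kcal/mol of a difference; whether either level is right in itself, these counts do not say.

Carried over unchanged, this pair's difference would be off by 2.1 kcal/mol, outside the 1.3 kcal/mol allowed; at B3LYP/def2-SVP as at B3LYP-D3(BJ)/def2-SVP, the lower reaction energy belongs to the hydroxymethyl member.

How often such an estimate holds was counted on some computed cases of the class; for further cases it may hold less often.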